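Two bonds have to be made here, and the drawing names them: `Fc1c(F)c(F)c([N:8]=[N+:9]=[N-:2])c(F)c1F.c1coc([C:6]#[CH:7])c1>>Fc1c(F)c(F)c(-[n:8]2[n:9][n:2][cH:7][c:6]2-c2ccco2)c(F)c1F`. They are N8-C6 and N2-C7. Which bonds have to break? As drawn, none: every atom that reacts stays attached to its old neighbours. Look at where the atoms sit. N8 is the azide nitrogen that carries the ring with five fluorine atoms, N2 is the terminal nitrogen, and N9 stands between them. On the other partner, C6 carries the furan ring and C7 carries the hydrogen. Now read the right-hand side: N8 is bonded to N9 and C6, N2 is bonded to N9 and C7, and C6 is bonded to C7. The product has a new five-membered ring, made of three nitrogen atoms and two carbon atoms.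

The step drawn here, read from left to right, is a 1,3-dipolar cycloaddition of an azide to an alkyne.

Where was the saddle point found? The saddle point and the minima on both sides were optimised at B3LYP-D3(BJ)/def2-SVP in the gas phase, and that is the geometry's own level. Every other level you meet today is a single point on those geometries. That leaves three questions open for you. How high is the barrier? What does the reaction energy come to? And how far do those numbers differ from one level to the next?

Unless something else is named, an energy here is an electronic energy at B3LYP-D3(BJ)/def2-SVP in the gas phase and a barrier is counted from the separated molecules.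

Start with the geometry's own level. For the way up to the saddle point, the calculation finds a 9.5 kcal/mol barrier at B3LYP-D3(BJ)/def2-SVP in the gas phase, in electronic energy, above the separated molecules. For the whole step, from azide and alkyne to the ring, you get a -70.8 kcal/mol reaction energy at B3LYP-D3(BJ)/def2-SVP in the gas phase, in electronic energy, between the separate, relaxed molecules of the two sides.

Now change one part of the name at a time, starting with the basis set. What does that give for the barrier? On those same geometries, you read a 7.7 kcal/mol barrier at B3LYP-D3(BJ)/6-31G(d)//B3LYP-D3(BJ)/def2-SVP in the gas phase, in electronic energy, above the separated molecules. Beside it stands a -72.6 kcal/mol reaction energy at B3LYP-D3(BJ)/6-31G(d)//B3LYP-D3(BJ)/def2-SVP in the gas phase, in electronic energy, between the separate, relaxed molecules of the two sides. Going from B3LYP-D3(BJ)/def2-SVP to B3LYP-D3(BJ)/6-31G(d)//B3LYP-D3(BJ)/def2-SVP, in electronic energy in the gas phase, lowers the barrier, counted from the separated molecules, by 1.8 kcal/mol.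

Now change the other part of the name. What do you read for the barrier now? Here you have a 14.2 kcal/mol barrier at M06-2X/6-31G(d)//B3LYP-D3(BJ)/def2-SVP in the gas phase, in electronic energy, above the separated molecules. The whole step comes out as a -75.4 kcal/mol reaction energy at M06-2X/6-31G(d)//B3LYP-D3(BJ)/def2-SVP in the gas phase, in electronic energy, between the separate, relaxed molecules of the two sides. Going from B3LYP-D3(BJ)/def2-SVP to M06-2X/6-31G(d)//B3LYP-D3(BJ)/def2-SVP, in electronic energy in the gas phase, raises the barrier, counted from the separated molecules, by 4.7 kcal/mol.

One level remains. And the barrier there? You find a 19.4 kcal/mol barrier at M06-2X/def2-TZVP//B3LYP-D3(BJ)/def2-SVP in the gas phase, in electronic energy, above the separated molecules. For the step as a whole, the entry is a -66.8 kcal/mol reaction energy at M06-2X/def2-TZVP//B3LYP-D3(BJ)/def2-SVP in the gas phase, in electronic energy, between the separate, relaxed molecules of the two sides. Going from B3LYP-D3(BJ)/def2-SVP to M06-2X/def2-TZVP//B3LYP-D3(BJ)/def2-SVP, in electronic energy in the gas phase, raises the barrier, counted from the separated molecules, by 9.9 kcal/mol.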